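`O=[N+]([O-])/[CH:2]=[CH:3]/[CH:8]=[CH2:9].FC(F)[CH:7]=[O:4]`

A student asks: what happens to the barrier of this ring closure when the nitro group on C2 is swapped for a 2-furyl group?

Take it slowly, and look at which groups sit where. The nitro member is drawn as `O=[N+]([O-])/[CH:2]=[CH:3]/[CH:8]=[CH2:9].FC(F)[CH:7]=[O:4]>>O=[N+]([O-])[C@@H:2]1[CH:3]=[CH:8][CH2:9][C@@H:7](C(F)F)[O:4]1`. The 2-furyl member uses the same aldehyde, `[O:4]=[CH:7]C(F)F`, with the diene `[CH2:9]=[CH:8]/[CH:3]=[CH:2]/c1ccco1` in place of the nitro diene `[CH2:9]=[CH:8]/[CH:3]=[CH:2]/[N+](=O)[O-]`. The varied group sits directly on C2, a diene end that gains a bond. The difluoromethyl group sits on C7, the aldehyde carbon that also gains a bond. The other diene end, C9, carries only hydrogens. Two bonds form, C9-C7 and C2-O4, and a ring of six atoms closes. In the drawn product, C8-C3 has risen to a double bond, while C9-C8, C3-C2 and C7-O4 have each dropped to a single bond.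

Here is what a forecaster expected from these structures alone. The forecaster reasoned that the difluoromethyl group would drain electron density from the carbonyl and leave C7 strongly electrophilic. It expected the aldehyde to pair best with an electron-rich diene. It also expected C9-C7 to form well ahead of C2-O4, and it reasoned that positive character would gather at C2. The forecaster thought that the 2-furyl group would donate into the diene and ease that positive character. The forecaster argued that the nitro group would pull density out of the diene and would destabilize the very carbon carrying that charge. The 2-furyl member should therefore have the lower barrier, and the forecaster concluded that the gap would be large rather than marginal.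

Here the level is ωB97M-V/def2-TZVP//B3LYP-D3(BJ)/def2-SVP in the gas phase, energies are told in electronic energy and a barrier is measured from the separated molecules, save where something else is named. The blind forecast that the 2-furyl member would have the lower barrier holds: the barrier in electronic energy above the separated molecules at ωB97M-V/def2-TZVP//B3LYP-D3(BJ)/def2-SVP in the gas phase for the 2-furyl member, 17.1 kcal/mol, is lower than that for the nitro member, 23.2 kcal/mol. On the size of the gap, the blind forecast of 7.0 kcal/mol for the gap by which the 2-furyl member would lie below the other, both barriers taken in electronic energy above the separated molecules at ωB97M-V/def2-TZVP//B3LYP-D3(BJ)/def2-SVP in the gas phase, came out 0.9 kcal/mol too large, which counts as a hit. Going from one member to the other, the barrier in electronic energy above the separated molecules at ωB97M-V/def2-TZVP//B3LYP-D3(BJ)/def2-SVP in the gas phase of the nitro member lies 6.1 kcal/mol above that of the 2-furyl member.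

Now look at each transition state. By bond order is meant the Wiberg bond order in the IAO basis, by charge the IAO charge, at B3LYP-D3(BJ)/def2-SVP. As to where on the path each one stands, the transition state is early in both members. The varied group stands on C2, and the bond to ask about is C2-O4. C9-C7 is further along than C2-O4 at the transition state of the 2-furyl member. Evenness is the next thing to ask about. The synchronicity at the transition state of the nitro member, 0.82, is larger than that at the transition state of the 2-furyl member, 0.61. The two members are about the same in the mean share of their change in bond order that the two forming bonds have made, the charge on C9 and the charge on C7, all at the transition state.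

Now for where the step ends: the reaction energy in electronic energy between the separate, relaxed molecules of the two sides at ωB97M-V/def2-TZVP//B3LYP-D3(BJ)/def2-SVP in the gas phase for the nitro member, -37.4 kcal/mol, is lower than that for the 2-furyl member, -30.6 kcal/mol.

Back at the atom that carries the varied group, the charge on C2 at the transition state of the nitro member, 0.04 e, is more positive than that at the transition state of the 2-furyl member, -0.03 e. Its partner in the new bond is O4, and the charge on O4 at the transition state of the nitro member, -0.42 e, is more positive than that at the transition state of the 2-furyl member, -0.49 e.

And the charge on O4 beside the barrier?

In this pair the lower barrier in electronic energy above the separated molecules at ωB97M-V/def2-TZVP//B3LYP-D3(BJ)/def2-SVP in the gas phase goes with the more negative charge on O4 at the transition state.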